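Which bonds have to be made and broken in `C[C@@:3]1(c2ccncc2)[CH:5]=[CH:9][O:6]1>>C/[C:3](c1ccncc1)=[CH:5]/[CH:9]=[O:6]`? O6-C3 breaks. O6-C9 rises to a double bond, C5-C3 rises to a double bond, and C9-C5 drops to a single bond.

The step drawn here, read from left to right, is a four-electron ring opening of a 2H-oxete.

What is the reactant? Its ring has four atoms: C3, C5, C9 and O6, in that order, with O6 closing the ring back onto C3. C5 and C9 share the ring's double bond, and each of them bears one hydrogen. O6 is the one heteroatom of the ring and stands between C9 and C3, joined to each by a single bond.

What stands at the reacting atoms beyond the ring? C3 is the one saturated ring atom. It bears a methyl group and a pyridine ring, joined through the ring carbon across from the pyridine nitrogen. With O6 and C5, these make four different neighbours, so C3 is a stereocentre as drawn. The methyl group and the pyridine ring undergo no bond change of their own.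

What is new in the product? The four-membered ring is gone, and an open chain runs from C3 through C5 and C9 to O6. C9 is now an aldehyde carbon, bearing its hydrogen and a double bond to O6. C3 is now an alkene carbon holding the methyl group and the pyridine ring, and it is no longer a stereocentre. The C5-C3 double bond is drawn with C9 across from the methyl group, on the side of the pyridine ring.

Electronic energies in the gas phase, barriers from the reactant at its lowest located minimum; both levels on geometries from B3LYP-D3(BJ)/def2-SVP.

23.5 kcal/mol at B3LYP/def2-SVP, 22.7 kcal/mol at B3LYP-D3(BJ)/def2-SVP: this step's barrier moves by -0.8 kcal/mol between the two.

The class's own record, 206 steps computed alike: a median move of -0.5 kcal/mol, eight of ten from -0.9 kcal/mol to 0.0 kcal/mol: this step lies inside that span.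

The class's median move, -0.5 kcal/mol, is small: what counts on a next step of this class computed alike is the allowance: the barrier at B3LYP/def2-SVP with the median added came within 0.5 kcal/mol of the barrier at B3LYP-D3(BJ)/def2-SVP in eight of ten or more of these steps.

This step's own sum, 23.0 kcal/mol, misses its barrier at B3LYP-D3(BJ)/def2-SVP by 0.3 kcal/mol: within the allowance.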